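Let us look at the reaction as we have drawn it: `CS[C:6](=[S:3])[O:2][C@H:9](CCC1CC1)[CH3:5]>>CS[C:6]([SH:3])=[O:2].C1CC1CC[CH:9]=[CH2:5]`. C6 carries a methylthio group, the sulfur S3 by a double bond, and the oxygen O2. O2 links on to C9, a secondary carbon that also bears the chain ending in the cyclopropyl ring. Next to C9 sits C5, a methyl carbon, and H5 is one of its hydrogens.

Reading across the arrow, H5-S3 forms, H5-C5 breaks and C9-O2 breaks. C5-C9 rises to a double bond, O2-C6 rises to a double bond, and C6-S3 drops to a single bond. At the transition state the reacting atoms form a ring of six atoms. The step drawn here, read from left to right, is a Chugaev elimination.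

From the structures one would expect the barrier to depend on how well the bond changes keep pace and on the cost of bending the angles into the ring. The forecaster expected no extra help from the primary methyl carbon or from the terminal unconjugated alkene. The forecaster reasoned that the secondary carbon C9 would offer some stabilisation as a partly positive centre. The forecaster reasoned that trading the weak thiocarbonyl for a strong carbonyl would be the decisive gain. It thought that this gain would roughly cancel the cost of splitting one molecule into two. The step should then sit close to thermoneutral and slightly downhill in electronic energy.

Now we need a convention for the numbers: energies are given in electronic energy at ωB97M-V/def2-TZVP//B3LYP-D3(BJ)/def2-SVP in the gas phase and a barrier is counted from the reactant at its lowest located minimum, unless something else is named. The calculation arrives at a 42.8 kcal/mol barrier at ωB97M-V/def2-TZVP//B3LYP-D3(BJ)/def2-SVP in the gas phase, in electronic energy, above the reactant at its lowest located minimum. On the height of the climb, the blind forecast of 37.0 kcal/mol for the barrier in electronic energy above the reactant at its lowest located minimum at ωB97M-V/def2-TZVP//B3LYP-D3(BJ)/def2-SVP in the gas phase lies 5.8 kcal/mol under the calculated value.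

Let us walk through the kinds of energy. Next comes a 38.4 kcal/mol barrier at ωB97M-V/def2-TZVP//B3LYP-D3(BJ)/def2-SVP in the gas phase, in electronic energy with zero-point energy, above the reactant at its lowest located minimum. Enthalpy brings a 38.4 kcal/mol barrier at ωB97M-V/def2-TZVP//B3LYP-D3(BJ)/def2-SVP in the gas phase, in enthalpy, above the reactant at its lowest located minimum. For free energy we write a 38.1 kcal/mol barrier at ωB97M-V/def2-TZVP//B3LYP-D3(BJ)/def2-SVP in the gas phase, in free energy (harmonic, 1 atm), above the reactant at its lowest located minimum. The treatment of low modes after Grimme places each vibration's entropy between that of a harmonic oscillator and that of a free rotor, nearer the rotor the softer the vibration, while zero-point energy and enthalpy stay harmonic. With that treatment we have a 38.3 kcal/mol barrier at ωB97M-V/def2-TZVP//B3LYP-D3(BJ)/def2-SVP in the gas phase, in free energy (low modes after Grimme, 1 atm), above the reactant at its lowest located minimum. The other standard state comes out as a 38.1 kcal/mol barrier at ωB97M-V/def2-TZVP//B3LYP-D3(BJ)/def2-SVP in the gas phase, in free energy (harmonic, 1 M), above the reactant at its lowest located minimum. Its low-mode partner is a 38.3 kcal/mol barrier at ωB97M-V/def2-TZVP//B3LYP-D3(BJ)/def2-SVP in the gas phase, in free energy (low modes after Grimme, 1 M), above the reactant at its lowest located minimum.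

Now we change the starting point of the count, and there we have a 38.7 kcal/mol barrier at ωB97M-V/def2-TZVP//B3LYP-D3(BJ)/def2-SVP in the gas phase, in electronic energy, above the minimum at the reactant end of the path.

Where does the step lead? The geometry level gives a 10.1 kcal/mol reaction energy at B3LYP-D3(BJ)/def2-SVP in the gas phase, in electronic energy, between the minima at the two ends of the path. We then write a 10.4 kcal/mol reaction energy at ωB97M-V/def2-TZVP//B3LYP-D3(BJ)/def2-SVP in the gas phase, in electronic energy, between the minima at the two ends of the path. The products stand at a 16.8 kcal/mol reaction energy at ωB97M-V/def2-TZVP//B3LYP-D3(BJ)/def2-SVP in the gas phase, in electronic energy, between the separate, relaxed molecules of the two sides. The blind forecast of -3.0 kcal/mol for the reaction energy in electronic energy between the separate, relaxed molecules of the two sides at ωB97M-V/def2-TZVP//B3LYP-D3(BJ)/def2-SVP in the gas phase lies 19.8 kcal/mol under the calculated value.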